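`O=c1o[cH:6][cH:8][cH:3][c:9]1C(F)(F)F.C1CC1[C:7]#[CH:2]>>O=C1O[C@@H:6]2[CH:8]=[CH:3][C@@:9]1(C(F)(F)F)[C:7](C1CC1)=[CH:2]2`

`O=c1o[cH:6][cH:8][cH:3][c:9]1Cl.C1CC1[C:7]#[CH:2]>>O=C1O[C@H:6]2[CH:8]=[CH:3][C@:9]1(Cl)[C:7](C1CC1)=[CH:2]2`

Each of the two reactions drawn here, read from left to right, is a Diels-Alder reaction of a 2-pyrone with an alkyne.

The single change between the two structures lies at C9 of the pyrone: the trifluoromethyl member carries a trifluoromethyl group on this atom, and the chloro member carries a chlorine atom. Apart from that group, the two pyrones are identical. Each is a six-membered ring of five carbons and one oxygen, with a carbonyl carbon in the ring. Read round from the ring oxygen, the atoms run C6, C8, C3, C9 and then the carbonyl carbon, which closes the ring back to that oxygen. The diene unit is made up of C6, C8, C3 and C9. The partner in both members is cyclopropylacetylene, a terminal alkyne with the cyclopropyl ring on C7 and a hydrogen on C2.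

In both reactions, two new carbon-carbon bonds form: C9-C7 and C6-C2. As drawn, no bond breaks outright. C3-C8 rises to a double bond, while C9-C3 and C8-C6 each drop to a single bond, and C7-C2 goes from a triple bond in the alkyne to a double bond in the product. The varied group therefore sits directly on a reacting atom, one of the two diene termini that gain a new bond. Each product is a bridged bicyclic lactone with C6 and C9 as bridgeheads. Three two-atom bridges join them: C3-C8, C7-C2, and the lactone's carbonyl carbon with its oxygen. The varied group stands on bridgehead C9, and the cyclopropyl ring stands on C7, the neighbouring atom.

The geometries come from B3LYP-D3(BJ)/def2-SVP for both levels; for either member a barrier is the height above the separated molecules; which barrier is the lower is said only for gaps over 1.0 kcal/mol; the barriers are given in electronic energy, in the gas phase.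

The trifluoromethyl member's barrier stands at 15.4 kcal/mol and the chloro member's at 14.5 kcal/mol at B3LYP-D3(BJ)/def2-SVP, a gap of 0.9 kcal/mol: too close to call.

At ωB97M-V/def2-TZVP, the trifluoromethyl member has a barrier of 22.7 kcal/mol and the chloro member one of 20.7 kcal/mol; the chloro member's is the lower by 2.0 kcal/mol.

With the change of level the trifluoromethyl member's barrier moves by +7.3 kcal/mol and the chloro member's by +6.2 kcal/mol; taken as the chloro member's barrier less the trifluoromethyl member's, the gap is -0.9 kcal/mol at B3LYP-D3(BJ)/def2-SVP and -2.0 kcal/mol at ωB97M-V/def2-TZVP, a move of 1.1 kcal/mol.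

Among 533 counted pairs that 315 reactions of the class form, the median size of a barrier's move is 4.6 kcal/mol, that of a gap's move 0.6 kcal/mol; 1.4 kcal/mol or less is the move of eight gaps in ten; among the 344 pairs with a called gap at B3LYP-D3(BJ)/def2-SVP the order is the same at ωB97M-V/def2-TZVP for 251, the other way round for 14 and too close to call for 79; this pair is among those counted.

Where a further pair of the class comes in, the estimate of the gap at ωB97M-V/def2-TZVP is the gap at B3LYP-D3(BJ)/def2-SVP, to within 1.4 kcal/mol in eight cases of ten; against a gap's 0.6 kcal/mol, a barrier's own median move is 4.6 kcal/mol: twice as much or more; these numbers are on the change of level alone, not on how true either level is.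

This pair's own move of the gap, 1.1 kcal/mol, lies within the 1.4 kcal/mol that covers eight cases of ten; the order of the two is too close to call at B3LYP-D3(BJ)/def2-SVP and called at ωB97M-V/def2-TZVP, with the chloro member the lower.

How often such an estimate holds was counted on some computed cases of the class; for further cases it may hold less often.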